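In the reaction `C/[N:9]=[C:2](\c1ccco1)[N-:8][N+:1]#[C:4]c1ccccc1>>C[n:9]1[c:2](-c2ccco2)[n:8][n:1][c:4]1-c1ccccc1`, a methyl group sits on N9 and a phenyl group sits on C4, and these are the two atoms that join. As drawn, from left to right, this step is a ring closure of an N-imidoyl nitrile imine to a 4H-1,2,4-triazole. The reactant is an open chain of five atoms, running C4, N1, N8, C2, N9. C4 is the carbon end of a triple bond to N1, and the phenyl group is its one other substituent. N1 carries a formal positive charge and is joined by a single bond to N8, which carries a formal negative charge, so the molecule as a whole is neutral. C4, N1 and N8 make up the nitrile imine unit. N8 is bonded to C2, the imidoyl carbon, which bears a furan ring through the ring carbon next to the furan oxygen. C2 is joined by a double bond to N9, the atom with the methyl group. One bond forms in this step: C4-N9, between the carbon with the phenyl group and the nitrogen with the methyl group. With the ring of the product drawn in localised bonds, C2-N9 drops to a single bond, N8-C2 rises to a double bond, and C4-N1 drops from a triple to a double bond. The product `C[n:9]1[c:4](-c2ccccc2)[n:1][n:8][c:2]1-c1ccco1` carries a new five-membered ring of three nitrogen and two carbon atoms, and its drawing has formal charges on none of them; N9 now bears the methyl group and two ring bonds, and C4 bears the phenyl group, N9 and N1. Measured from the reactant at its lowest located minimum, the two barriers share one level, B3LYP-D3(BJ)/def2-SVP, which also gave geometries and harmonic frequencies; the gas counts as ideal, 1 atm, 298.15 K; in this class one molecule passes through the saddle point. To the electronic barrier are added the changes in zero-point energy and thermal enthalpy and the entropy term, which is minus the temperature times the change in entropy. In free energy the barrier of this step reads 4.9 kcal/mol, in electronic energy 4.3 kcal/mol: they differ by the correction, +0.6 kcal/mol. One molecule keeps its translation and nearly all its rotation: the entropy term alone comes to +1.5 kcal/mol. The corrections of 65 counted steps of the class have a median of +0.6 kcal/mol; four fifths lie from 0.0 kcal/mol to +1.2 kcal/mol; the step told here lies inside that range. Expect a further step's barrier in free energy to be its electronic barrier plus 0.6 kcal/mol, with a margin of 0.6 kcal/mol, as in at least four of five counted steps of the class. On this step the rule predicts 4.9 kcal/mol, the calculation finds 4.9 kcal/mol, 0.0 kcal/mol away, inside the margin.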